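On the reacting atoms of `[CH:8]#[N+:2][O-:7].C[N:6]=[CH2:5]>>C[N:6]1[CH:8]=[N:2][O:7][CH2:5]1`, one group beyond hydrogen is present: the methyl group on N6. As drawn, from left to right, this step is a 1,3-dipolar cycloaddition of a nitrile oxide to an imine.

The nitrile oxide is a chain of three heavy atoms. C8 carries a single hydrogen and is triply bonded to N2, and N2 is singly bonded to O7. N2 has a formal positive charge and O7 a formal negative charge, and the molecule is neutral overall. N2 and O7 carry no substituent, and the hydrogen on C8 is the one group at that end of the chain. The imine has a methylene end at C5, which bears two hydrogens and is doubly bonded to N6. The methyl carbon on N6 carries no label and stands outside the reacting atoms. The two partners thus offer C8 and O7 at the ends of one chain, and N6 and C5 as the two atoms of one double bond. Two bonds form in this step. C8-N6 joins the carbon end of the nitrile oxide to the nitrogen of the imine, and O7-C5 joins the oxygen end to the methylene carbon. N6-C5 drops to a single bond. C8-N2, a triple bond in the nitrile oxide, is drawn as a double bond in the product. The product has a new five-membered ring, and no atom in it carries a formal charge. As ring members, C8 now bears its hydrogen, N6 the methyl group, and C5 its two hydrogens.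

Gas phase, electronic energies, barriers from the separated molecules; the geometries come from B3LYP-D3(BJ)/def2-SVP. This step's barrier is 13.7 kcal/mol at B3LYP/def2-SVP and 9.5 kcal/mol at B3LYP-D3(BJ)/def2-SVP: it moves by -4.2 kcal/mol. Among the 50 steps of its class computed alike the median move is -7.6 kcal/mol; between -9.2 kcal/mol and -5.6 kcal/mol lie eight of ten: this step lies over the upper end of that span. Add the class's median to a barrier at B3LYP/def2-SVP: in eight of ten or more of these steps the sum lay within 2.0 kcal/mol of the barrier at B3LYP-D3(BJ)/def2-SVP; on a next step of the class allow for as much. For this step the sum is 6.1 kcal/mol and the barrier at B3LYP-D3(BJ)/def2-SVP 9.5 kcal/mol: 3.4 kcal/mol apart, outside the allowance; with nothing added the two barriers lie 4.2 kcal/mol apart; this step is one of the 50 steps counted.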